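The bonds that have to be made and broken can be read off the labelled reaction `FC(F)(F)[n:5]1[n:1][n:2][c:8](-c2ccccc2)[n:4]1>>FC(F)(F)[N-:5][N+:4]#[C:8]c1ccccc1.[N:1]#[N:2]`. The step drawn here, read from left to right, is a loss of dinitrogen from a 2,5-disubstituted tetrazole to a nitrile imine. Two ring bonds have to break, C8-N2 and N5-N1, and no bond has to be made between atoms that are unbonded in the reactant: each pair of atoms bonded in the products is already a bonded pair in the ring.

The reactant is one neutral molecule, a five-membered ring of four nitrogen atoms and one carbon atom, read around as N5, N1, N2, C8, N4 and back to N5. N5 bears a trifluoromethyl group. C8, the one carbon of the ring, bears a phenyl ring. N1, N2 and N4 carry no substituent. N1 and N2 are neighbours and stand between N5 and C8 on one path round the ring, while N4 is the single atom between C8 and N5 on the other path.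

The two breaking bonds are the ones that tie N1 and N2 to the rest of the ring: C8-N2 joins them to the carbon, and N5-N1 joins them to the substituted nitrogen. Cutting both divides the ring into two fragments, one of two atoms and one of three. The bond from N5 to the trifluoromethyl group and the bond from C8 to the phenyl ring are the same on both sides of the arrow.

The two-atom fragment is dinitrogen, with N1-N2 as its triple bond. The three-atom fragment is an open chain: N5 now carries a formal negative charge beside its trifluoromethyl group, N4 stands in the middle with a formal positive charge, and C8-N4 is a triple bond.

Both barriers count from the reactant at its lowest located minimum, at B3LYP-D3(BJ)/def2-SVP, with geometries and harmonic frequencies of that level, as an ideal gas at 298.15 K and 1 atm; in this class one molecule passes through the saddle point. The Gibbs free energy of activation is the electronic barrier plus the changes in zero-point energy and thermal enthalpy, plus the entropy term, which is minus the temperature times the change in entropy. This reaction's barrier: 31.1 kcal/mol in electronic energy, 27.0 kcal/mol in free energy; the correction is -4.1 kcal/mol. The entropy term alone comes to -1.4 kcal/mol: a single molecule keeps its translation and nearly all its rotation on the way to the saddle point. Over 197 counted reactions of the class: a median of -4.7 kcal/mol, -5.0 kcal/mol to -4.1 kcal/mol for four in five; here it lies at the upper end of that range. Among these reactions a correction of -4.7 kcal/mol brought the electronic barrier to the one in free energy, within a margin of 0.6 kcal/mol, in at least four cases in five. For this reaction the median correction gives 26.4 kcal/mol, the computed barrier 27.0 kcal/mol: a gap of 0.6 kcal/mol, inside the margin.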